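Between which atoms do bonds have to be made and broken in `CN(C)C(=O)[C@H:6]([CH3:9])[Se@:8](C)=[O:7]>>CN(C)C(=O)[CH:6]=[CH2:9].C[Se:8][OH:7]`?

The step drawn here, read from left to right, is a selenoxide syn elimination.

H9-O7 is the one bond that forms. H9-C9 and C6-Se8 are the two that break, and all three belong to the same step.

What does the reactant carry at these atoms? In `[CH3:9][C@@H:6](C(=O)N(C)C)[Se@:8](C)=[O:7]`, Se8 bears a methyl group, C6 and O7, and O7 is drawn doubly bound to it. C6 bears one hydrogen, C9, Se8 and the dimethylamide group, which is attached through its carbonyl carbon. C9 is a methyl carbon with three hydrogens, and H9 is one of those three. C6 and Se8 are both drawn as stereocentres. The methyl group on Se8 and the dimethylamide group stand outside the list of changing bonds.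

What happens to the two bonds that stay in place between their atoms? C9-C6 rises to a double bond, and Se8-O7 drops to a single bond. Both pairs of atoms remain bonded on the product side.

Which atoms make up the reacting ring? At the saddle point the reacting atoms H9, O7, Se8, C6 and C9 form a ring of five atoms, and the amide carbonyl group lies s-cis to the forming C9-C6 double bond.

What is new in the products? The step gives two separate molecules. In `[CH2:9]=[CH:6]C(=O)N(C)C`, C9 is now a methylene end, double-bonded to C6, which keeps the dimethylamide group. In `C[Se:8][OH:7]`, O7 now bears the former H9 as a hydroxyl group on Se8, which keeps its methyl group.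

Gas phase, electronic energies, barriers from the reactant at its lowest located minimum; the geometries come from B3LYP-D3(BJ)/def2-SVP.

At B3LYP-D3(BJ)/def2-SVP this step's barrier is 20.5 kcal/mol, at B3LYP-D3(BJ)/def2-TZVP 22.0 kcal/mol: a move by +1.5 kcal/mol.

The 35 steps of its class computed alike show +2.8 kcal/mol in the median for that change, eight of ten between +1.9 kcal/mol and +3.3 kcal/mol: this step lies under the lower end of that span.

The barrier at B3LYP-D3(BJ)/def2-SVP with the class's median added came within 0.9 kcal/mol of the barrier at B3LYP-D3(BJ)/def2-TZVP in eight of ten or more of these steps: allow for as much on a next step of the class.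

For this step the sum did not come within the allowance: 23.3 kcal/mol, 1.3 kcal/mol from its barrier at B3LYP-D3(BJ)/def2-TZVP; without the median added the miss is 1.5 kcal/mol; this step is one of the 35 steps counted.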